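`Br[C:6]#[N+:5][O-:8].FC(F)(F)[CH:1]=[O:3]`

Trust the drawing and nothing beyond it. Bromine sits on C6, and C6 is drawn with a triple bond to N5; N5 bears a formal positive charge and carries O8, which bears a formal negative charge. On the other molecule the trifluoromethyl group and a hydrogen sit on C1, and C1 is drawn with a double bond to O3. The step as drawn is `Br[C:6]#[N+:5][O-:8].FC(F)(F)[CH:1]=[O:3]>>FC(F)(F)[C@H:1]1[O:8][N:5]=[C:6](Br)[O:3]1`. As drawn, from left to right, this step is a 1,3-dipolar cycloaddition of a nitrile oxide to a carbonyl group.

Now read the two sides against each other. C6-O3 forms and O8-C1 forms: two bonds, each joining an atom of one molecule to an atom of the other. O3-C1 drops to a single bond. C6-N5 is drawn triple on the left and double on the right. Bromine stays on C6, and the trifluoromethyl group and the hydrogen stay on C1. The right side holds a ring of five atoms, C1, O8, N5, C6 and O3, and C1 is drawn there with a defined configuration. So the atoms at stake are two carbons, C6 and C1, and two oxygens, O3 and O8, with N5 between O8 and C6.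

The drawing carries no distances along the path and no energy, so those must come from the calculation. Two conventions apply to them. Unless something else is named, an energy here is an electronic energy at B3LYP-D3(BJ)/def2-SVP in the gas phase, and a barrier is counted from the complex of the two partners. Bond orders are Wiberg bond orders in the IAO basis and charges are IAO charges.

Take the four atoms that must meet: C6 and O3, O8 and C1. What separates C6 from O3, and O8 from C1, at a point on the climb? At 25% of the stretch of the path in which the bonds change the electronic energy at B3LYP-D3(BJ)/def2-SVP in the gas phase is 10.0 kcal/mol above the complex of the two partners, with C6-O3 at 2.21 Å (bond order 0.13), O8-C1 at 2.18 Å (0.20).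

Where does the transition state lie? The transition state comes at 41% of the stretch of the path in which the bonds change. Judged by how far the bond changes have come, the transition state is early. Along the path the bonds change in one stage.

How high does the saddle point stand? The calculation gives an 11.9 kcal/mol barrier in electronic energy above the complex of the two partners at B3LYP-D3(BJ)/def2-SVP in the gas phase. Beside it stands a 12.2 kcal/mol barrier in electronic energy above the complex of the two partners at ωB97M-V/def2-TZVP//B3LYP-D3(BJ)/def2-SVP in the gas phase.

One saddle point is one place on the path, and a sceptic inspects the other side of it too. Beyond the saddle point, what do C6-O3 and O8-C1 look like? At 51% of the stretch of the path in which the bonds change the electronic energy at B3LYP-D3(BJ)/def2-SVP in the gas phase is 10.7 kcal/mol above the complex of the two partners, with C6-O3 at 1.91 Å (bond order 0.41), O8-C1 at 1.95 Å (0.45).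

At 51% of that stretch the path is not yet at its end: the energy there lies 43.5 kcal/mol above the minimum at the product end of the path. The step has a -32.8 kcal/mol reaction energy in electronic energy between the minima at the two ends of the path at B3LYP-D3(BJ)/def2-SVP in the gas phase. With the geometries unchanged, a better level, ωB97M-V/def2-TZVP, gives this step a reaction energy of -42.4 kcal/mol.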